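In the step drawn as `c12c(nc(N([C:5](=[O:8])[O:9][C:6](C)([CH3:4])C)C)n2COCCO)c([nH]c(N)n1)=O>>C(CO)OCn1c(N(C)[C:5]([OH:8])=[O:9])nc2c1nc([nH]c2=O)N.[CH2:4]=[C:6](C)C`, the carbonyl carbon C5 bears O8, O9 and a nitrogen that carries a methyl group and the fused ring system. O9 is bonded to the tertiary carbon C6, which bears three methyl groups, and one of these is C4 with its hydrogen H4. Read left to right, the step is a loss of isobutene from a tert-butyl carbamate. Read off the drawing, O8-H4 forms, and O9-C6 and C4-H4 break. C5-O8 turns into a single bond, while C5-O9 and C6-C4 each rise to a double bond.

From these structures the forecaster reasoned that the tertiary carbon would stabilise positive charge well. It expected O9-C6 to stretch far ahead of the hydrogen transfer. The forecaster pictured a transition state like a tight ion pair. The forecaster argued that O8 would then take the proton from a methyl group made acidic. The ring on the nitrogen was thought to compete for the nitrogen lone pair. The forecaster reasoned that this should make the carbamate a slightly better leaving group and O8 a slightly weaker base. It concluded that these effects would largely cancel. The forecaster judged charge separation to be costly in the gas phase. It expected loss of zero-point energy in the moving hydrogen to lower the free energy barrier. For the geometry the forecaster expected the proton to be near the middle of its transfer. It reasoned that the hydrogen would sit slightly closer to C4 than to O8.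

For the two bonds that break, the optimised structures give O9-C6 of length 1.47 Å in the path's first minimum and a C4-H4 distance of 1.09 Å at the path's start. The saddle point geometry has an O8-H4 distance of 1.44 Å and O9-C6 at 2.26 Å and C4-H4 at 1.24 Å at the saddle point. On the oxygen side of H4, the forecast of 1.36 Å for O8-H4 lay 0.08 Å too short. The forecast of 1.28 Å for C4-H4 ended up 0.04 Å too long.

GFN2-xTB provided the bond orders, of Wiberg's kind. Around H4 and C6 the calculation yields an O8-H4 bond order of 0.25 at the saddle, a C4-H4 bond order of 0.56 and an O9-C6 bond order of 0.16. Around C5 the structure has a C5-O8 bond order of 1.37 and a C5-O9 bond order of 1.40, with a C6-C4 bond order of 1.36 in the fragment that carries C4.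

How large is the barrier, and where does the step close? The neural network potential OrbMol v2 produced the energies and geometries. The potential was fitted to ωB97M-V/def2-TZVPD. Each electronic energy includes a correction from a small network trained on like steps at the potential's target DFT level. Barriers count from the reactant-side minimum, in gas-phase free energy (1 atm, 298 K, low modes after Grimme). For this step the calculation returns a 37.9 kcal/mol barrier. The blind guess of 37.0 kcal/mol for the barrier was 0.9 kcal/mol too low. On the side of the products, the computed result is a reaction energy of 12.1 kcal/mol, between the two end minima, the products lying together as one complex. One initial conformer lies behind the barrier. The drawing leaves out a hydrogen bond from a hydroxyl hydrogen to O9, present at the saddle point and at the end. Thermal terms were taken from the potential without the correction.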